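`CC[C@@H:4]1[CH2:3][C:1](c2ccccc2)=[N:6]1`

The C3-C4 bond breaks, C3-C1 rises to a double bond, N6-C4 rises to a double bond, and C1-N6 drops to a single bond. These four changes take the reactant to the product in the same step. The reactant, `CC[C@@H]1CC(c2ccccc2)=N1`, is a four-membered ring of three carbon atoms and one nitrogen atom, with one double bond inside the ring and two substituents outside it. Its labelled form is `CC[C@@H:4]1[CH2:3][C:1](c2ccccc2)=[N:6]1`. Going round the ring from the nitrogen, N6 is double-bonded to C1, C1 is bonded to C3, C3 is bonded to C4, and C4 closes the ring onto N6. C1 carries the phenyl group and no hydrogen. C3 is a methylene carbon with two hydrogens and no substituent. C4 bears one hydrogen and the ethyl group, and it is the one stereocentre of the molecule. The phenyl group thus stands next to both C3 and N6, and the ethyl group stands next to the same two atoms. The product, `C=C(/N=C\CC)c1ccccc1`, labelled `CC/[CH:4]=[N:6]\[C:1](c1ccccc1)=[CH2:3]`, is an open chain in which the former ring atoms run C4, N6, C1, C3. Each group stays on its carbon. The ethyl group remains on C4, which keeps its one hydrogen and is now an imine carbon. The phenyl group remains on C1, which stands between N6 and C3. C3 is now a methylene end with its two hydrogens. The chain holds one carbon-nitrogen and one carbon-carbon double bond, and the product has no stereocentre. As drawn, the ethyl group on C4 and the atom C1 on N6 lie on the same side of the carbon-nitrogen double bond. As drawn, this reaction is a four-electron ring opening of a 1-azetine; a card of that class is counted over 35 such reactions that we have computed ourselves, each with a path that joins its two ends; all of them are computed here along the path that forms the new stereogenic double bond in the (Z) form, start from a 2-methoxy-1-azetine with a group at position 4, a 2-phenyl-1-azetine with a group at position 4, a 4-methyl-1-azetine with a group at position 2 or a 1-azetine with a group at position 3, and have 11 to 15 non-hydrogen atoms in all. Energies are electronic energies at ωB97M-V/def2-TZVP//B3LYP-D3(BJ)/def2-SVP in the gas phase; a barrier counts from the minimum at the reactant end of the path. The card's median barrier is 41.9 kcal/mol, and eight of ten of its barriers lie between 37.4 kcal/mol and 43.8 kcal/mol. As an estimate for a member left out, the median of the others has a mean absolute error of 1.8 kcal/mol; for 69% of the members it lies within two kcal/mol. Left out in its turn, this reaction is given 42.0 kcal/mol. Its calculated barrier is 41.6 kcal/mol. Among the card's barriers this one lies inside the span that holds eight of ten. The estimate is 0.4 kcal/mol too high; this miss is smaller than the card's mean error, 1.8 kcal/mol. At the saddle point, for C3-C4 eight of ten of the card's reactions have 2.15 Å to 2.23 Å, the card estimates 2.16 Å, and the calculation gives 2.16 Å. Judged by how far the bond changes have come, the transition state is central.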